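Student: What can I read off this step from its structures alone, and what correction belongs to it on a further step of the same class?

Tutor: Start with the drawing, and take your time over the groups on each side. The step as drawn is `COC(=O)C[C:9](=[O:4])[SiH3:6]>>COC(=O)C[C:9][O:4][SiH3:6]`. The step drawn here, read from left to right, is a 1,2-shift of silicon from carbon to oxygen in an acylsilane. The molecule on the left is an acylsilane that also carries a methyl ester group. Its C9 is a carbonyl carbon, double-bonded to O4 and single-bonded to Si6, and a methylene group links C9 to the ester group. Si6 belongs to a silyl group with three hydrogens on silicon. The molecule on the right is a siloxycarbene. Its C9 is drawn with two bonds and no hydrogen, and O4 bridges C9 and Si6. Both sides are neutral, and the atoms on the right are those on the left. Si6-O4 is the new bond on the product side. Si6-C9 breaks. C9-O4 drops to a single bond.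

The geometries, the harmonic frequencies and the energies all come from one level, B3LYP-D3(BJ)/def2-SVP in the gas phase; the two reaction energies told here are taken between the reactant and the product, each at its lowest located minimum, as the product side's energy less the reactant side's; the class is one in which one molecule becomes another. The correction of this step is -0.7 kcal/mol: its reaction energy is 35.9 kcal/mol in electronic energy and 35.2 kcal/mol with zero-point energy. Every vibration keeps some energy even at absolute zero, its zero-point energy; the number of molecules stays the same, so no free motion is traded for vibration: the correction comes from vibrations that have grown stiffer or softer. Over 14,077 computed steps of every class in which one molecule becomes another (up to 26 non-hydrogen atoms), the correction has a median of 0.0 kcal/mol, and four in five lie between -0.9 kcal/mol and +1.8 kcal/mol; for a step whose class is not counted, that gives: the electronic reaction energy as it stands, margin 1.8 kcal/mol. Set apart as this class, 105 counted steps show a median correction of -0.7 kcal/mol, with -0.9 kcal/mol to -0.3 kcal/mol for four in five; this step lies inside that range. The reaction energy with zero-point energy of a further step of this class is estimated by its electronic reaction energy less 0.7 kcal/mol, the margin being 0.4 kcal/mol, that range's farthest reach from its median; both margins are on the correction between the two kinds of energy, neither on the level's own error. On this step the coarser rule adds nothing: 35.9 kcal/mol against 35.2 kcal/mol computed, 0.7 kcal/mol apart, inside the coarser rule's margin of 1.8 kcal/mol. With the class's median, 35.9 kcal/mol less 0.7 kcal/mol, the estimate for this step, 35.2 kcal/mol, meets the computed value to the tenth; of the two the class's rule lands nearer.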